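Which bonds have to be made and broken, and between which labelled atoms, in the step `N#Cc1cc[c:8](-[c:2]2[n:6][o:4][c:9](=O)[o:1]2)cc1>>N#Cc1cc[c:8]([N:6]=[C:2]=[O:1])cc1.O=[C:9]=[O:4]`? As drawn, from left to right, this step is a loss of carbon dioxide from a dioxazolone to an isocyanate (the Lossen type).

One bond forms, C8-N6, and three break: C8-C2, N6-O4 and C9-O1. The reactant `N#Cc1cc[c:8](-[c:2]2[n:6][o:4][c:9](=O)[o:1]2)cc1` is a dioxazolone with a five-membered ring through C2, N6, O4, C9 and O1. C2 stands between N6 and O1 in that ring and carries the benzene ring through C8. C9 stands between O4 and O1 and bears an exocyclic carbonyl oxygen that has no label. On the benzene ring, the cyano group stands para to C8. N6 carries no substituent in the reactant: its two partners are C2 and O4. One product is the aryl isocyanate `N#Cc1cc[c:8]([N:6]=[C:2]=[O:1])cc1`, in which N6 has C2 and C8 as partners and O1 is bonded to C2 alone. C2-O1 rises to a double bond. The other product is carbon dioxide, `O=[C:9]=[O:4]`, built from C9, O4 and the carbonyl oxygen. O4-C9 rises to a double bond. Neither product contains a ring made from the atoms of the dioxazolone.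

Each reaction energy is taken between the separate, relaxed molecules of the two sides; the energies are electronic, in the gas phase; both levels are run on one set of geometries, from B3LYP-D3(BJ)/def2-SVP. For this step the calculation gives a reaction energy of -41.3 kcal/mol at M06-2X/def2-TZVP and of -39.8 kcal/mol at ωB97M-V/def2-TZVP: a shift of +1.5 kcal/mol. For this class (256 counted steps), the shift has its median at +1.6 kcal/mol; +1.4 kcal/mol to +1.9 kcal/mol holds eight of ten; this step, one of those counted, lies inside that span. For a further step of this class, add 1.6 kcal/mol to its reaction energy at M06-2X/def2-TZVP to estimate the one at ωB97M-V/def2-TZVP; 0.3 kcal/mol is the margin, as far as that span reaches from the median; that margin is on the change of level alone. On this step: -41.3 kcal/mol plus 1.6 kcal/mol gives -39.7 kcal/mol, against -39.8 kcal/mol at ωB97M-V/def2-TZVP; the two values lie 0.1 kcal/mol apart, inside the margin.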